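`CC(C)(C)[C@H]1C[C@@H:3]2[CH:9]=[N:2][C@@:6]1(C)[N:7]=[N:8]2>>CC(C)(C)[C@H]1C[CH:3]=[CH:9][N:2]=[C:6]1C.[N:8]#[N:7]`

`C[C@@:6]12CC[C@@H:3]([CH:9]=[N:2]1)[N:8]=[N:7]2>>C[C:6]1=[N:2][CH:9]=[CH:3]CC1.[N:8]#[N:7]`

Taken from left to right as drawn, each of the two reactions is a retro-Diels-Alder loss of dinitrogen from the bridged adduct of an azine and an alkene or allene.

The two reactions differ at one place: the tert-butyl member, drawn first, carries a tert-butyl group on a ring carbon where the hydrogen member, drawn second, carries a hydrogen atom. On the left-hand side of each reaction stands one bicyclic molecule. Its bridgehead atoms, C3 and C6, are joined by three bridges of two atoms each: the imine unit of C9 and N2, the azo unit of N7 and N8, and a saturated two-carbon bridge. On the right-hand side stand two molecules: dinitrogen, made up of N7 and N8, and a six-membered ring of one nitrogen and five carbon atoms. The bonds C6-N7 and N8-C3 are lost, and these are the two links of the azo unit to the bridgeheads. C9-N2 drops to a single bond. C6-N2 rises to a double bond, as does C3-C9, and N7-N8 rises to a triple bond. The changed group stands in the saturated bridge, on the carbon bonded to C6, and so next to an atom whose bonds change. On the right-hand side it stands on that same carbon, still bonded to C6, in the six-membered ring.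

Right-hand side less left-hand side, taken between the separate, relaxed molecules of the two sides: that is either member's reaction energy; gas phase and electronic energy are common to the four reaction energies; at neither level is a structure relaxed again: reactants and products stand as optimised at B3LYP-D3(BJ)/def2-SVP; reaction energies are ranked with their signs, the more negative being the lower, and not ranked at 1.0 kcal/mol or less apart.

Taken at B3LYP-D3(BJ)/def2-SVP, the reaction energy is -32.8 kcal/mol in the tert-butyl member's case and -31.6 kcal/mol in the hydrogen member's; the tert-butyl member's reaction energy is the lower of the two, by 1.2 kcal/mol.

At ωB97M-V/def2-TZVP the reaction energy of the tert-butyl member is -35.5 kcal/mol and that of the hydrogen member -34.3 kcal/mol: the tert-butyl member is lower in reaction energy by 1.2 kcal/mol.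

The difference, the hydrogen member's reaction energy less the tert-butyl member's, is itself a reaction energy: that of a formal exchange, the hydrogen member's reaction run forwards and the tert-butyl member's run backwards.

The step from B3LYP-D3(BJ)/def2-SVP to ωB97M-V/def2-TZVP changes the reaction energy of the tert-butyl member by -2.7 kcal/mol and that of the hydrogen member by -2.7 kcal/mol: the difference stays at +1.2 kcal/mol, the same to the tenth.

For this class the count runs over 416 pairs, which draw on 385 reactions: one reaction energy shifts by 3.1 kcal/mol and a pair's difference by 0.2 kcal/mol (median sizes); in eight pairs out of ten the difference changes by 0.5 kcal/mol at most; of 191 pairs with a lower member at B3LYP-D3(BJ)/def2-SVP, that member is still the lower at ωB97M-V/def2-TZVP in 168, the other one in none, and the call is too close in 23; this pair was itself counted for the class.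

In the case of one more pair from this class, no correction is applied: the difference at B3LYP-D3(BJ)/def2-SVP is taken over at ωB97M-V/def2-TZVP, and eight times out of ten that misses by 0.5 kcal/mol or less; in 168 of the 191 ranked pairs the lower member stays the same; a difference changes by 0.2 kcal/mol in the median, a reaction energy on its own shifts by 3.1 kcal/mol: at least twice as much; the counts compare one setting with the other and give no verdict on either level.

The rule holds exactly here: the difference is the same to the tenth at both settings; the ranking is the same both times: the tert-butyl member lies lower at B3LYP-D3(BJ)/def2-SVP and at ωB97M-V/def2-TZVP.

How often such an estimate holds was counted on some computed cases of the class; for further cases it may hold less often.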